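`CO[B:2](OC)[CH2:6][CH:8]=[CH2:1].FC(F)[CH:4]=[O:3]`

Two methoxy groups sit on boron B2 of the left-hand molecule, and a difluoromethyl group sits on the carbonyl carbon C4 of its partner, in the reaction as drawn: `CO[B:2](OC)[CH2:6][CH:8]=[CH2:1].FC(F)[CH:4]=[O:3]>>CO[B:2](OC)[O:3][C@@H:4](C(F)F)[CH2:1][CH:8]=[CH2:6]`. As drawn, from left to right, this step is an allylboration of an aldehyde. The boron compound is dimethyl allylboronate: beside the methoxy groups, B2 carries the methylene carbon C6, which is joined to C8, and C8 is double-bonded to the terminal methylene carbon C1. The aldehyde is difluoroacetaldehyde, in which C4 carries one hydrogen and is double-bonded to O3. The product is one molecule, a borate ester in which B2 is bound to three oxygens. Two bonds are new on the product side: C1-C4 joins the terminal carbon of the allyl unit to the former carbonyl carbon, and B2-O3 joins boron to the former carbonyl oxygen. One bond is gone, C6-B2. O3-C4 drops to a single bond, C1-C8 drops to a single bond, and C8-C6 rises to a double bond, leaving C6 as the methylene end of a terminal alkene. C4 now carries hydrogen, O3, C1 and the difluoromethyl group, and it is drawn as a stereocentre of one configuration. The comparison is of electronic energies in the gas phase; only the level of the energy changes: the geometries are those of B3LYP-D3(BJ)/def2-SVP; by reaction energy is meant the difference between the separate, relaxed molecules of the two sides. At B3LYP-D3(BJ)/def2-SVP this step's reaction energy is -54.3 kcal/mol; at ωB97M-V/def2-TZVP it is -51.8 kcal/mol, a shift of +2.5 kcal/mol. Among the 98 steps counted for this class, shifts run from +0.6 kcal/mol to +2.9 kcal/mol in eight cases of ten, with a median of +2.0 kcal/mol; this step, one of those counted, lies inside that span. With a further step of this class in hand, its reaction energy at B3LYP-D3(BJ)/def2-SVP plus 2.0 kcal/mol stands for the one at ωB97M-V/def2-TZVP; the margin is 1.4 kcal/mol, as far as that span reaches from the median; it is the shift's spread that the margin measures: how near either level comes to the true value is another matter. This step by the rule: -54.3 kcal/mol plus 2.0 kcal/mol comes to -52.3 kcal/mol, where ωB97M-V/def2-TZVP gives -51.8 kcal/mol, 0.5 kcal/mol away, inside the margin.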